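I begin at the reactant end of the path, where no bond has started to change, and I write the whole step down: `CC(C)(C)O[C:9]1=[CH:4][S:1][C@H:6]1C>>CC(C)(C)O/[C:9](=[CH:6]\C)[CH:4]=[S:1]`.

As drawn, from left to right, this step is a four-electron ring opening of a 2H-thiete.

I read the left side. The ring has four atoms: S1, C4, C9 and C6. S1 is joined to C4 and to C6. C4 carries one hydrogen and is double-bonded to C9. C9 carries the tert-butoxy group through its oxygen. C6 carries a methyl group and one hydrogen.

Now the right side. The ring is gone. S1 and C6 have no bond between them. The chain runs C6, C9, C4, S1, with the methyl group on C6 at one end and sulfur at the other. S1 is double-bonded to C4. C9 is double-bonded to C6. The ether oxygen stays on C9, and C4 keeps its hydrogen.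

I commit to the bookkeeping. One bond breaks: S1-C6. S1-C4 rises to a double bond. C9-C6 rises to a double bond. C4-C9 drops to a single bond. All the drawn change lies among the four ring atoms. The left side has one carbon-carbon double bond, and the right side has one too, plus a carbon-sulfur double bond.

Three things stay open for me: the height of the barrier, the place of the transition state, and how far the bond change has come there. Now I fix my terms. Energies are given in electronic energy at B3LYP-D3(BJ)/def2-SVP in the gas phase and a barrier is counted from the minimum at the reactant end of the path, unless something else is named. Bond orders are Wiberg bond orders in the IAO basis.

I look at S1-C6, the one bond that breaks. The point at 3% of the stretch of the path in which the bonds change has an electronic energy at B3LYP-D3(BJ)/def2-SVP in the gas phase of 9.9 kcal/mol above the minimum at the reactant end of the path, with 2.03 Å for S1-C6 (bond order 0.91).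

Where does the transition state lie? 50% of the stretch of the path in which the bonds change lies before the transition state.

How high is that saddle point? The climb comes out as a 22.7 kcal/mol barrier at B3LYP-D3(BJ)/def2-SVP in the gas phase, in electronic energy, above the minimum at the reactant end of the path. Beside it stands a 29.0 kcal/mol barrier at ωB97M-V/def2-TZVP//B3LYP-D3(BJ)/def2-SVP in the gas phase, in electronic energy, above the minimum at the reactant end of the path.

How far has the bond change come at the transition state? Judged by how far the bond change has come at the transition state, 48% (under 40% early, over 60% late), the transition state is central; the per cent of the stretch says where it lies on the way, which is another measure.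

And where on the stretch does S1-C6 reach the middle of its change? S1-C6 has made half of its change by 52% of the stretch of the path in which the bonds change. Along the path the bonds change in one stage.

Now I go over the saddle point. I look at S1-C6 once more. The point at 96% of the stretch of the path in which the bonds change has an electronic energy at B3LYP-D3(BJ)/def2-SVP in the gas phase of 10.7 kcal/mol above the minimum at the reactant end of the path, with 2.84 Å for S1-C6 (bond order 0.19).

The point at 96% of that stretch is not the path's end: its energy stands 16.8 kcal/mol above the minimum at the product end of the path. The calculation gives a -6.1 kcal/mol reaction energy at B3LYP-D3(BJ)/def2-SVP in the gas phase, in electronic energy, between the minima at the two ends of the path.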